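Bonds to make and break, by the atom labels of this reaction: `O=Cc1cccc([C:8]#[N+:3][S-:6])c1.CO[CH:4]=[CH2:7]>>CO[C@H:4]1[C:8](c2cccc(C=O)c2)=[N:3][S:6][CH2:7]1`. As drawn, from left to right, this step is a 1,3-dipolar cycloaddition of a nitrile sulfide to an alkene.

Left side to start. The nitrile sulfide is `O=Cc1cccc([C:8]#[N+:3][S-:6])c1`: a benzene ring with an aldehyde group and, meta to that group, a three-atom chain running C8, N3, S6, with C8 as the ring-bound end. As drawn, C8-N3 is a triple bond, N3 carries a formal plus charge and S6 a formal minus charge. Its partner is methyl vinyl ether, `CO[CH:4]=[CH2:7]`, with a C4-C7 double bond. The methoxy group sits on C4; C7 is the methylene end.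

The right side is one molecule, `CO[C@H:4]1[C:8](c2cccc(C=O)c2)=[N:3][S:6][CH2:7]1`. Its new ring has five members: three carbons, plus a sulfur and a nitrogen bonded to each other.

Two bonds form. C8-C4 joins the nitrile carbon to the methoxy-bearing carbon, and S6-C7 joins the sulfur end to the methylene end. C4-C7 drops to a single bond. C8-N3 is drawn triple on the left and double on the right. Neither of those two atom pairs comes apart in the drawing, which marks no bond as broken outright. The formal charges on N3 and S6 are gone from the right side. C4 is a stereocentre in the product, drawn as one enantiomer, and C7 is now a ring methylene.

A single level serves throughout, B3LYP-D3(BJ)/def2-SVP in the gas phase, for geometries and harmonic frequencies too; each reaction energy is the difference between the separate, relaxed molecules of the two sides: what the product side has, less what the reactant side has; the class is one in which two molecules become one; 298.15 K, every species an ideal gas at 1 atm. The correction of this step is +17.0 kcal/mol: its reaction energy is -41.1 kcal/mol in electronic energy and -24.1 kcal/mol in free energy. Two molecules end as one, so free motion has turned into vibration: the entropy term alone comes to +14.5 kcal/mol; beside the entropy term stands +2.5 kcal/mol of zero-point energy and thermal enthalpy. Over 22,021 computed steps of every class in which two molecules become one (up to 28 non-hydrogen atoms), the median of the corrections is +18.1 kcal/mol and four in five fall between +16.1 kcal/mol and +19.7 kcal/mol; without a class to go by, the estimate is the electronic reaction energy plus 18.1 kcal/mol, give or take 2.0 kcal/mol. That margin comes from the classes counted, most of them cycloadditions, and does not hold for every class: many steps that join two molecules add only about 15 kcal/mol. For the 792 steps counted in this class alone the correction has a median of +17.5 kcal/mol and spans +16.2 kcal/mol to +18.8 kcal/mol in four cases of five; the step told here stands inside that range. For a further step of the class: add 17.5 kcal/mol to its electronic reaction energy to obtain the one in free energy; margin 1.3 kcal/mol (how far that range reaches from its median); a margin here is on the correction alone, not on the reaction energy's own accuracy. On this step, by the count of molecules alone, -41.1 kcal/mol plus 18.1 kcal/mol gives -23.0 kcal/mol, 1.1 kcal/mol from the computed -24.1 kcal/mol: inside the count's margin of 2.0 kcal/mol. Worked with the class's median, -41.1 kcal/mol plus 17.5 kcal/mol comes to -23.6 kcal/mol, 0.5 kcal/mol from the computed -24.1 kcal/mol, inside the class's margin of 1.3 kcal/mol; of the two the class's rule lands nearer. With the geometries unchanged, a better level, ωB97M-V/def2-TZVP, gives this step an electronic reaction energy of -49.0 kcal/mol.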